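`c1ccc(Cc2ccc[n:5][c:3]2[N:4]=[N+:9]=[N-:6])cc1`

Study notes, for later me. Reactant side: the azide group sits on C3 of a pyridine ring, the ring nitrogen N5 stands right beside C3, and a benzyl group sits on the ring carbon at the other side of C3, as in `c1ccc(Cc2ccc[n:5][c:3]2[N:4]=[N+:9]=[N-:6])cc1`. Product side: `c1ccc(Cc2ccc[n:5]3[n:6][n:9][n:4][c:3]23)cc1`. As drawn, from left to right, this step is an azide-tetrazole ring closure.

Both sides hold one molecule and the same atoms. The two are isomers. In the azide chain, N4 is the atom bonded to C3, N9 is the middle atom and N6 is the terminal atom. As drawn, N9 bears a formal plus charge and N6 a formal minus charge, while the product drawing has no formal charges anywhere. In the reactant, N5 carries no hydrogen and no substituent. The one new bond is N5-N6, which joins the terminal atom of the chain to the ring nitrogen. The drawing has no bond that breaks between any two atoms. Written with alternating single and double bonds, C3-N4 rises to a double bond. The new ring runs through N5, N6, N9 and N4 to C3, and closes by the bond between C3 and N5 that the pyridine ring already had. The product has a five-membered ring fused to a six-membered ring, and the two rings share one bond. N5, formerly two-connected, is three-connected in the product and stands at the fusion with C3.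

A single level serves throughout, B3LYP-D3(BJ)/def2-SVP in the gas phase, for geometries and harmonic frequencies too; in this class one molecule becomes another; both reaction energies are differences between the reactant and the product, each at its lowest located minimum, product side less reactant side. The electronic reaction energy of this step, -0.7 kcal/mol, becomes 0.4 kcal/mol with zero-point energy: the correction amounts to +1.1 kcal/mol. With the count of molecules unchanged no vibration is won from free motion or lost to it; each vibration holds zero-point energy even at absolute zero, and the correction comes from how stiff the vibrations are on either side. Across all classes, over 14,077 computed steps in which one molecule becomes another (none larger than 26 non-hydrogen atoms), the corrections have their median at 0.0 kcal/mol; -0.9 kcal/mol to +1.8 kcal/mol holds four in five; a step of an unknown class can go by its electronic reaction energy alone, give or take 1.8 kcal/mol. Narrowed to this class (401 counted steps) the median correction is +1.0 kcal/mol and four in five fall between +0.9 kcal/mol and +1.7 kcal/mol; this step's own correction lies inside that range. With the class known, add 1.0 kcal/mol to a further step's electronic reaction energy to get the one with zero-point energy, with a margin of 0.7 kcal/mol, as far as that range reaches from the median; both margins are on the correction between the two kinds of energy, neither on the level's own error. Worked on this step, the rule by the count of molecules keeps -0.7 kcal/mol; computed: 0.4 kcal/mol; 1.1 kcal/mol apart, inside the count's margin of 1.8 kcal/mol. By the class's median, -0.7 kcal/mol plus 1.0 kcal/mol, the estimate for this step is 0.3 kcal/mol: a gap of 0.1 kcal/mol to the computed 0.4 kcal/mol, inside the class's margin of 0.7 kcal/mol; on this step the class's rule is the closer of the two. B3LYP-D3(BJ)/def2-SVP puts this step's electronic reaction energy too high: on the same geometries ωB97M-V/def2-TZVP gives -6.3 kcal/mol. With zero-point energy that makes -5.2 kcal/mol, which is downhill, not uphill.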